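The forecaster could see the two drawn structures and the list of bonds that change. It could see no energy, no length and no other number from the calculation. As drawn, from left to right, this step is a [2+2] cycloaddition of two ketenes to a 4-alkylidene beta-lactone (the diketene type). Partner A is `O=[C:4]=[CH:1]Cl`, which bears C1 and C4, and partner B is `[O:5]=[C:8]=CBr`, which bears O5 and C8.

As a synthetic chemist, I start with the drawing. Partner A carries a chlorine on C1, and partner B carries a bromine on the carbon next to C8. Two bonds form, C1-C8 and C4-O5, and nothing breaks. C1-C4 drops to a single bond, and C8-O5 drops to a single bond. The drawn product has a four-membered ring with a carbonyl group and a chlorine on the ring, and the bromine stands on an exocyclic carbon-carbon double bond.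

From these drawings the forecaster reasoned that the terminal carbon of a ketene is its nucleophilic end and the central carbon its electrophilic end. It expected C1-C8 to form first. The forecaster pictured C4-O5 as still long and largely electrostatic at the transition state. It argued that the perpendicular pi systems of each ketene should allow a crossed approach and ease the barrier. The chlorine and the bromine were expected to make the central carbons more electrophilic and lower the barrier somewhat. The forecaster judged C1-C8 to be partly made and C4-O5 to be barely begun at the transition state. It concluded that the transition state would be central.

Now the calculation takes over. For what comes next, energies are given in electronic energy at ωB97M-V/def2-TZVP//B3LYP-D3(BJ)/def2-SVP in the gas phase, unless something else is named, and a barrier is counted from the complex of the two partners. What does it cost to bend both molecules into the shape they have at the top of the climb? On that cost, the electronic distortion energy of partner A at B3LYP-D3(BJ)/def2-SVP in the gas phase, 10.4 kcal/mol, is smaller than that of partner B, 18.2 kcal/mol. The 10.4 kcal/mol of electronic energy to distort partner A, the 18.2 kcal/mol of electronic energy to distort partner B and the electronic interaction energy of -13.2 kcal/mol between them add up to the barrier of 15.4 kcal/mol in electronic energy above the separated molecules at B3LYP-D3(BJ)/def2-SVP in the gas phase. The calculation gives a barrier in electronic energy above the complex of the two partners at ωB97M-V/def2-TZVP//B3LYP-D3(BJ)/def2-SVP in the gas phase that comes to 20.8 kcal/mol. The blind forecast of 23.0 kcal/mol for the barrier in electronic energy above the complex of the two partners at ωB97M-V/def2-TZVP//B3LYP-D3(BJ)/def2-SVP in the gas phase lies 2.2 kcal/mol over the calculated value. The whole step comes to a -32.5 kcal/mol reaction energy in electronic energy between the minima at the two ends of the path at ωB97M-V/def2-TZVP//B3LYP-D3(BJ)/def2-SVP in the gas phase.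

Next comes the part a chemist wants to draw, the transition state itself. The optimised structure has a single imaginary frequency of 439i cm-1. In that motion, C1-C8 makes up 72% of the stretching of the two forming bonds in the imaginary mode, and C4-O5 makes up 28% of the stretching of the two forming bonds in the imaginary mode. Take the new carbon-carbon bond, which the structure gives as C1-C8 at 1.94 Å at the transition state. The forecast of 1.90 Å for C1-C8 is 0.04 Å shorter than the calculated value and counts as a hit. The new carbon-oxygen bond appears with C4-O5 at 2.28 Å. The forecast of 2.40 Å for C4-O5 is 0.12 Å longer than the calculated value and counts as a hit. For scale, the ring in the product has C1-C8 at 1.50 Å at the product end of the path and C4-O5 at 1.39 Å.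

How far have these bonds come? The bond orders are of Wiberg's kind, in the IAO basis and the charges are IAO charges, at B3LYP-D3(BJ)/def2-SVP. The two new bonds show a bond order of 0.44 for C1-C8 at the transition state and a bond order of 0.14 for C4-O5. The two old double bonds show a bond order of 1.31 for C1-C4 and a bond order of 1.58 for C8-O5. Charge also passes between the molecules: partner A has given up 0.31 e of charge at the transition state, and partner B has taken up 0.31 e of charge at the transition state. On the frontier orbitals, the gap from the HOMO of partner A to the LUMO of partner B at B3LYP-D3(BJ)/def2-SVP, 4.2 eV, and the gap from the HOMO of partner B to the LUMO of partner A at B3LYP-D3(BJ)/def2-SVP, 4.4 eV, are about the same. Back on the new bonds, C1-C8 stands at 44% of its change in bond order at the transition state, and C4-O5 stands at 14% of its change in bond order. On average the two forming bonds stand at 29% of their change in bond order. The blind forecast that the transition state would be central does not hold: this is an early transition state.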